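Start with the ring of reacting atoms at the saddle point of this step, `COC(=O)[C:8]#[N+:5][N-:3]C.CO[C:9]#[C:6]C>>COC(=O)[c:8]1[n:5][n:3](C)[c:9](OC)[c:6]1C`: it has five atoms, C8, N5, N3, C9 and C6. The step drawn here, read from left to right, is a 1,3-dipolar cycloaddition of a nitrile imine to an alkyne. What can be read off the drawing? On the left, C8 bears the ester group and is triple-bonded to N5, which carries the positive charge. N5 is bonded to N3, which carries the negative charge and a methyl group. In the other molecule, C9 bears the methoxy group, C6 bears a methyl group, and a triple bond joins the two. Two bonds form, C8-C6 and N3-C9.

Can the drawing say how high the saddle point lies? For that a calculation is needed, and every calculation has its level. The saddle point and the minima on both sides were optimised at B3LYP-D3(BJ)/def2-SVP in gas phase, and every other level here is a single point on those geometries. Two questions are open: how high is the saddle point, and how far does that number differ from level to level?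

What follows is electronic energy at B3LYP-D3(BJ)/def2-SVP in the gas phase, with each barrier counted from the separated molecules, wherever nothing else is named. For the height of the saddle point, the calculation finds a barrier that comes to 4.5 kcal/mol in electronic energy above the separated molecules at B3LYP-D3(BJ)/def2-SVP in the gas phase. And what separates the two ends of the step? Between them stands a -118.1 kcal/mol reaction energy in electronic energy between the separate, relaxed molecules of the two sides at B3LYP-D3(BJ)/def2-SVP in the gas phase.

A sceptic now keeps the structures and asks another level. What does B3LYP/6-31G(d) give for the saddle point? On those geometries the answer is a barrier that comes to 10.4 kcal/mol in electronic energy above the separated molecules at B3LYP/6-31G(d)//B3LYP-D3(BJ)/def2-SVP in the gas phase. How large is the shift? Set against B3LYP-D3(BJ)/def2-SVP, B3LYP/6-31G(d)//B3LYP-D3(BJ)/def2-SVP raises the barrier, counted from the separated molecules, by 5.9 kcal/mol; both barriers are in electronic energy in the gas phase. The two ends of the step need the same check, and here they show a -110.5 kcal/mol reaction energy in electronic energy between the separate, relaxed molecules of the two sides at B3LYP/6-31G(d)//B3LYP-D3(BJ)/def2-SVP in the gas phase.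

One level remains, and the same questions go to it. What is the barrier at ωB97X-D/def2-TZVP? The answer is a barrier that comes to 11.5 kcal/mol in electronic energy above the separated molecules at ωB97X-D/def2-TZVP//B3LYP-D3(BJ)/def2-SVP in the gas phase. And the shift against the level of the geometry? Set against B3LYP-D3(BJ)/def2-SVP, ωB97X-D/def2-TZVP//B3LYP-D3(BJ)/def2-SVP raises the barrier, counted from the separated molecules, by 7.0 kcal/mol; both barriers are in electronic energy in the gas phase. The ends of the step complete the check, with a -118.6 kcal/mol reaction energy in electronic energy between the separate, relaxed molecules of the two sides at ωB97X-D/def2-TZVP//B3LYP-D3(BJ)/def2-SVP in the gas phase.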